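Let us start with what the forecaster could see, and what not. It had the two drawn molecules, the ring product, the list of bonds that change and the questions asked; it had no number from any calculation. On the board, partner A is `C=CC[N+:7](=[CH2:6])[O-:4]`, which bears O4, C6 and N7, and partner B is `[CH:5]#[C:2]C`, which bears C2 and C5. The whole step reads `C=CC[N+:7](=[CH2:6])[O-:4].C[C:2]#[CH:5]>>C=CC[N:7]1[CH2:6][C:2](C)=[CH:5][O:4]1`. In partner A, N7 carries a formal positive charge and an allyl group, C6 is an unsubstituted methylene end, and O4 carries the formal negative charge. In partner B, the methyl group sits on C2, and C5 is the terminal carbon with its hydrogen. C6-C2 forms, O4-C5 forms, and the product is a ring of five atoms.

Now the reasoning from the structures alone. The forecaster reasoned that the open methylene end of partner A should be a reactive terminus, and that the allyl group would be a spectator. It reasoned that C6 would have to bond to the substituted carbon of partner B, which it thought the less receptive of the two. The forecaster concluded that the barrier should stand somewhat above what it thought usual for additions of this kind. On the geometry, both new bonds were expected to be long and moderately unequal, with C6-C2 expected to be the longer one. The forecaster argued that a step making two sigma bonds out of pi bonds should release much energy, that the new bonds would still be remote from their final lengths, and that the saddle point should therefore sit early on the path.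

We turn to the optimised saddle point, where the reacting atoms form a ring of five atoms, and we begin with the carbon-carbon contact. The structure has C6-C2 at 2.19 Å at the transition state. On this distance, the forecast of 2.25 Å for C6-C2 was 0.06 Å too long, which counts as a hit. The oxygen end comes next, and here we find O4-C5 at 2.13 Å. The forecast of 2.15 Å for O4-C5 was 0.02 Å too long, which counts as a hit.

Before we ask about height we need a convention: the level is ωB97M-V/def2-TZVP//B3LYP-D3(BJ)/def2-SVP in the gas phase and the energies are given in electronic energy, unless something else is named; a barrier is counted from the separated molecules. For the climb itself the calculation gives a barrier in electronic energy above the separated molecules at ωB97M-V/def2-TZVP//B3LYP-D3(BJ)/def2-SVP in the gas phase that comes to 15.1 kcal/mol. As for that number, the blind forecast of 17.0 kcal/mol for the barrier in electronic energy above the separated molecules at ωB97M-V/def2-TZVP//B3LYP-D3(BJ)/def2-SVP in the gas phase was 1.9 kcal/mol too high, which counts as a hit.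

What remains is where on the path this saddle point lies. A word on terms: by bond order is meant the Wiberg bond order in the IAO basis, by charge the IAO charge, at B3LYP-D3(BJ)/def2-SVP. Counted that way, C6-C2 stands at 34% of its change in bond order at the transition state, and O4-C5 stands at 29% of its change in bond order. Regarding the position of the saddle point, the blind forecast that the transition state would be early holds: the transition state is early.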